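What happens to the barrier of this ring closure if the group on the alkyne is a 3-furyl ring in place of a cyclopropyl ring, and how do the two transition states compare?

Let us begin with what the drawing tells us, before any energy. The 3-furyl reaction reads `c1ccc([C:7]#[N+:3][S-:1])cc1.c1cc([C:5]#[CH:9])co1>>c1ccc(-[c:7]2[n:3][s:1][cH:9][c:5]2-c2ccoc2)cc1`. One partner, `c1ccc([C:7]#[N+:3][S-:1])cc1`, has a chain of three atoms, S1, N3 and C7, and the phenyl ring sits on C7. The other partner, `c1cc([C:5]#[CH:9])co1`, is a terminal alkyne: C9 carries its hydrogen, and C5 carries the 3-furyl ring. In the second reaction only that partner is changed: it is now `C1CC1[C:5]#[CH:9]`, with the cyclopropyl ring on C5. Two bonds form, C7-C5 and S1-C9. The product `c1ccc(-[c:7]2[n:3][s:1][cH:9][c:5]2-c2ccoc2)cc1` holds a new five-membered ring. So the group that varies sits directly on C5, an atom that gains a bond.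

What would one expect from that alone? The forecaster reasoned that the 3-furyl ring would conjugate with the alkyne. It expected that ring to spread out whatever charge built up on C5 as the new bond formed. It reasoned that the cyclopropyl ring would give much less help, since that ring would have no true pi system to conjugate with the alkyne. The forecaster concluded that the 3-furyl member would have the lower barrier, and it guessed a size for that gap.

Unless something else is named, an energy here is an electronic energy at ωB97M-V/def2-TZVP on geometries from B3LYP-D3(BJ)/def2-SVP in the gas phase and a barrier is counted from the separated molecules. The blind forecast that the 3-furyl member would have the lower barrier holds: the barrier in electronic energy above the separated molecules at ωB97M-V/def2-TZVP//B3LYP-D3(BJ)/def2-SVP in the gas phase for the cyclopropyl member, 12.2 kcal/mol, is higher than that for the 3-furyl member, 10.9 kcal/mol. Member against member, the barrier in electronic energy above the separated molecules at ωB97M-V/def2-TZVP//B3LYP-D3(BJ)/def2-SVP in the gas phase of the 3-furyl member lies 1.3 kcal/mol below that of the cyclopropyl member. On the size of that difference, the blind forecast of 2.0 kcal/mol for the gap by which the 3-furyl member would lie below the other, both barriers taken in electronic energy above the separated molecules at ωB97M-V/def2-TZVP//B3LYP-D3(BJ)/def2-SVP in the gas phase, came out 0.7 kcal/mol too large, which counts as a hit.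

Now look at each transition state in turn, keeping the change on C5 in mind. By bond order is meant the Wiberg bond order in the IAO basis, by charge the IAO charge, at B3LYP-D3(BJ)/def2-SVP. The transition state is early in both members. The varied group stands on C5. The bond to ask about next is C7-C5, and then S1-C9, at the other end of the alkyne. At the transition state of the cyclopropyl member, S1-C9 and C7-C5 are about equally far along. When we put the two members next to each other, the two members are about the same in the share of its change in bond order that C7-C5 has made, the share of its change in bond order that S1-C9 has made, the charge on C7, the charge on C5 and the charge on C9, all at the transition state. Turning to the sulfur atom S1, the charge on S1 at the transition state of the 3-furyl member, 0.07 e, is more positive than that at the transition state of the cyclopropyl member, 0.04 e.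

The cyclopropyl product is `c1ccc(-c2nscc2C2CC2)cc1`. Where the step ends, at the two products, the reaction energy in electronic energy between the separate, relaxed molecules of the two sides at ωB97M-V/def2-TZVP//B3LYP-D3(BJ)/def2-SVP in the gas phase for the cyclopropyl member, -84.6 kcal/mol, and that for the 3-furyl member, -85.0 kcal/mol, are about the same. For a second reading of the two barriers, the barrier in electronic energy above the separated molecules at B3LYP-D3(BJ)/def2-SVP in the gas phase for the cyclopropyl member, 8.8 kcal/mol, is higher than that for the 3-furyl member, 7.4 kcal/mol.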